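What has to break and what has to be made in `N#C[C@H:7]1[C:3](=O)[CH:6]=[C:9]1c1ccccc1F>>N#C/[CH:7]=[C:9](\c1ccccc1F)[CH:6]=[C:3]=O`? One bond breaks, C3-C7, and no new bond joins atoms that were apart. C3 and C7 both sit in the four-membered ring of the left-hand structure, and with that link gone the ring is open. Other bonds have to change their drawn order as well. C3-C6 rises to a double bond, C9-C7 rises to a double bond, and C6-C9 drops to a single bond. C3 keeps its oxygen, C7 keeps the cyano group and C9 keeps the fluorophenyl ring.

As drawn, from left to right, this step is an electrocyclic ring opening of a cyclobutenone to a vinylketene.

What does a sceptic need to know before trusting any height for this climb? The origin of the structures comes at the start: the saddle point and the minima on both sides were optimised at B3LYP-D3(BJ)/def2-SVP, and every other level here is a single point on those structures. Then come the open questions. How high is the barrier at the level of the structures? How far does the number differ when the energy is taken at another level? Which end of the path lies lower at each level? The setting, unless another is named: electronic energy, B3LYP-D3(BJ)/def2-SVP, the gas phase, with a barrier measured from the minimum at the reactant end of the path. The climb to the saddle point comes out as a barrier of 18.7 kcal/mol at B3LYP-D3(BJ)/def2-SVP in the gas phase, in electronic energy, above the minimum at the reactant end of the path.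

Is that number tied to its level? The single points have to speak for themselves, one at a time. The opening one brings a barrier of 21.7 kcal/mol at PBE0-D3(BJ)/def2-SVP//B3LYP-D3(BJ)/def2-SVP in the gas phase, in electronic energy, above the minimum at the reactant end of the path. A change of basis set brings a barrier of 20.5 kcal/mol at PBE0-D3(BJ)/def2-TZVP//B3LYP-D3(BJ)/def2-SVP in the gas phase, in electronic energy, above the minimum at the reactant end of the path. The next single point has a barrier of 21.8 kcal/mol at M06-2X/def2-TZVP//B3LYP-D3(BJ)/def2-SVP in the gas phase, in electronic energy, above the minimum at the reactant end of the path. A further one returns a barrier of 22.7 kcal/mol at ωB97M-V/def2-TZVP//B3LYP-D3(BJ)/def2-SVP in the gas phase, in electronic energy, above the minimum at the reactant end of the path. The series closes with a barrier of 24.5 kcal/mol at ωB97X-D/def2-SVP//B3LYP-D3(BJ)/def2-SVP in the gas phase, in electronic energy, above the minimum at the reactant end of the path.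

Now the two ends of the path, a separate matter from the saddle point. For the closed ring and the open chain, the calculation has a reaction energy of -2.2 kcal/mol at B3LYP-D3(BJ)/def2-SVP in the gas phase, in electronic energy, between the minima at the two ends of the path. The single points begin with a reaction energy of 2.4 kcal/mol at PBE0-D3(BJ)/def2-SVP//B3LYP-D3(BJ)/def2-SVP in the gas phase, in electronic energy, between the minima at the two ends of the path, and the change of basis set brings a reaction energy of 0.7 kcal/mol at PBE0-D3(BJ)/def2-TZVP//B3LYP-D3(BJ)/def2-SVP in the gas phase, in electronic energy, between the minima at the two ends of the path. Next comes a reaction energy of -2.4 kcal/mol at M06-2X/def2-TZVP//B3LYP-D3(BJ)/def2-SVP in the gas phase, in electronic energy, between the minima at the two ends of the path, then a reaction energy of -0.3 kcal/mol at ωB97M-V/def2-TZVP//B3LYP-D3(BJ)/def2-SVP in the gas phase, in electronic energy, between the minima at the two ends of the path. The series closes with a reaction energy of 2.0 kcal/mol at ωB97X-D/def2-SVP//B3LYP-D3(BJ)/def2-SVP in the gas phase, in electronic energy, between the minima at the two ends of the path.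

How far does each barrier stand from the one at the level of the structures? The question has to be put level by level, in the order already taken. For the opening single point, with B3LYP-D3(BJ)/def2-SVP as the reference, PBE0-D3(BJ)/def2-SVP//B3LYP-D3(BJ)/def2-SVP gives a barrier, counted from the minimum at the reactant end of the path, that is 3.0 kcal/mol higher, in electronic energy in the gas phase. For the change of basis set, with B3LYP-D3(BJ)/def2-SVP as the reference, PBE0-D3(BJ)/def2-TZVP//B3LYP-D3(BJ)/def2-SVP gives a barrier, counted from the minimum at the reactant end of the path, that is 1.8 kcal/mol higher, in electronic energy in the gas phase. Next in the series, with B3LYP-D3(BJ)/def2-SVP as the reference, M06-2X/def2-TZVP//B3LYP-D3(BJ)/def2-SVP gives a barrier, counted from the minimum at the reactant end of the path, that is 3.1 kcal/mol higher, in electronic energy in the gas phase. Then, with B3LYP-D3(BJ)/def2-SVP as the reference, ωB97M-V/def2-TZVP//B3LYP-D3(BJ)/def2-SVP gives a barrier, counted from the minimum at the reactant end of the path, that is 4.0 kcal/mol higher, in electronic energy in the gas phase. At the close of the series, with B3LYP-D3(BJ)/def2-SVP as the reference, ωB97X-D/def2-SVP//B3LYP-D3(BJ)/def2-SVP gives a barrier, counted from the minimum at the reactant end of the path, that is 5.8 kcal/mol higher, in electronic energy in the gas phase.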